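Question: how high is the barrier of the step `CC(=O)[CH:3]=[N+:8]=[N-:4].Clc1ccc(C[C:1]#[CH:9])cc1>>CC(=O)[C@H:3]1[N:8]=[N:4][C:1](Cc2ccc(Cl)cc2)=[CH:9]1` at each level of theory, and by how much does each single-point level differ from the level of the geometry?

Answer: the bonds to be made are C3-C9 and N4-C1. No bond breaks outright. C3-N8 drops to a single bond, and C9-C1, a triple bond on the left, ends as a double bond in the product. On the left, C3 carries the acetyl group and one hydrogen and is joined to N8, the middle atom of the diazo group. N8 is drawn with a positive formal charge and N4, the end atom, with a negative one. In the other molecule, C9 is the terminal carbon with its hydrogen, and C1 bears the methylene group that leads to the para-chlorophenyl ring. C3 bonds to C9 and N4 bonds to C1, so C3, N8, N4, C1 and C9 close a ring of five atoms in the product, which carries no formal charges. The step drawn here, read from left to right, is a 1,3-dipolar cycloaddition of a diazo compound to an alkyne.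

The saddle point of this step and the minima on both sides were optimised at B3LYP-D3(BJ)/def2-SVP, and every other level is a single point on those geometries. At the saddle point the reacting atoms form a ring of five atoms, and the carbonyl group on C3 is s-trans: its oxygen stands on the side of its bond to C3 away from the double bond C3-N8. How high is the barrier at each level? What reaction energy does each level give? And how large is each shift against the level of the geometry?

The level is B3LYP-D3(BJ)/def2-SVP in the gas phase, the energies are given in electronic energy and a barrier is counted from the separated molecules, unless something else is named. The barrier comes first, and the reference point is a barrier that comes to 13.7 kcal/mol in electronic energy above the separated molecules at B3LYP-D3(BJ)/def2-SVP in the gas phase. The first single point brings a barrier that comes to 17.1 kcal/mol in electronic energy above the separated molecules at M06-2X/6-311+G(d,p)//B3LYP-D3(BJ)/def2-SVP in the gas phase. The second, on the same structures, yields a barrier that comes to 15.4 kcal/mol in electronic energy above the separated molecules at PBE0-D3(BJ)/def2-TZVP//B3LYP-D3(BJ)/def2-SVP in the gas phase. The third returns a barrier that comes to 16.8 kcal/mol in electronic energy above the separated molecules at ωB97X-D/def2-SVP//B3LYP-D3(BJ)/def2-SVP in the gas phase.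

Now the reaction energy of the same step, from the reactants as drawn to the product as drawn. The calculation gives a reaction energy that comes to -48.0 kcal/mol in electronic energy between the separate, relaxed molecules of the two sides at B3LYP-D3(BJ)/def2-SVP in the gas phase. The first single point brings a reaction energy that comes to -47.8 kcal/mol in electronic energy between the separate, relaxed molecules of the two sides at M06-2X/6-311+G(d,p)//B3LYP-D3(BJ)/def2-SVP in the gas phase. The second yields a reaction energy that comes to -52.3 kcal/mol in electronic energy between the separate, relaxed molecules of the two sides at PBE0-D3(BJ)/def2-TZVP//B3LYP-D3(BJ)/def2-SVP in the gas phase. The third returns a reaction energy that comes to -54.3 kcal/mol in electronic energy between the separate, relaxed molecules of the two sides at ωB97X-D/def2-SVP//B3LYP-D3(BJ)/def2-SVP in the gas phase.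

That leaves the shifts of the barrier, taken in the same order of levels. Set against B3LYP-D3(BJ)/def2-SVP, M06-2X/6-311+G(d,p)//B3LYP-D3(BJ)/def2-SVP raises the barrier, counted from the separated molecules, by 3.4 kcal/mol; both barriers are in electronic energy in the gas phase. Next in line, set against B3LYP-D3(BJ)/def2-SVP, PBE0-D3(BJ)/def2-TZVP//B3LYP-D3(BJ)/def2-SVP raises the barrier, counted from the separated molecules, by 1.7 kcal/mol; both barriers are in electronic energy in the gas phase. For the third single point, set against B3LYP-D3(BJ)/def2-SVP, ωB97X-D/def2-SVP//B3LYP-D3(BJ)/def2-SVP raises the barrier, counted from the separated molecules, by 3.1 kcal/mol; both barriers are in electronic energy in the gas phase.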